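Which bonds change in `C[Si](C)(C)[N:8]=[N+:5]=[N-:9].CC(=O)N[CH:1]=[CH2:6]>>CC(=O)N[C@H:1]1[N:9]=[N:5][N:8]([Si](C)(C)C)[CH2:6]1`, and how high is the barrier of that step?

Two bonds have to be made, N8-C6 and N9-C1, and the drawing breaks none outright. N8-N5 drops to a single bond, and C6-C1 drops to a single bond, while N5-N9 is drawn as a double bond on both sides of the arrow. As drawn, from left to right, this step is a 1,3-dipolar cycloaddition of an azide to an alkene.

Take the two molecules in turn. The azide is `C[Si](C)(C)[N:8]=[N+:5]=[N-:9]`, a chain of three nitrogens: N8, N5 and N9. N8 carries the trimethylsilyl group, a silicon atom with three methyl groups, and is double-bonded to N5. N5, the middle nitrogen, carries a formal plus charge. N9, the terminal nitrogen, carries a formal minus charge and has no substituent.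

The alkene is `CC(=O)N[CH:1]=[CH2:6]`, and C1 and C6 share its double bond. C6 is the methylene end and bears two hydrogens. C1 bears one hydrogen and the amide nitrogen, which in turn carries a hydrogen and an acetyl group. The amide group is a bystander as drawn: none of its bonds is among those that change.

Now pair the ends. N8, the silylated end of the azide, is joined to C6, the methylene end of the alkene. N9, the unsubstituted end, is joined to C1, the carbon with the amide group. At the saddle point the reacting atoms N8, N5, N9, C1 and C6 form a ring of five atoms.

What is new in `CC(=O)N[C@@H:1]1[CH2:6][N:8]([Si](C)(C)C)[N:5]=[N:9]1` is a ring holding all three nitrogens and both alkene carbons. C1 now bears N9 as well as its hydrogen and the amide nitrogen, C6 is a methylene bonded to N8, N8 bears silicon, N5 and C6, and the formal charges are gone.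

In this class two molecules meet at the saddle point; level, geometries and harmonic frequencies: B3LYP-D3(BJ)/def2-SVP; ideal gases, 298.15 K, 1 atm each; barriers count from the separated molecules. A Gibbs free energy of activation adds to the electronic barrier the changes in zero-point energy, thermal enthalpy and, times minus the temperature, entropy. 17.3 kcal/mol in electronic energy, 33.3 kcal/mol in free energy: a correction of +16.0 kcal/mol. By itself the entropy term is +15.2 kcal/mol: two molecules that moved freely are one unit at the saddle point, and that motion is now vibration. Four in five of 470 counted reactions of the class show a correction from +12.9 kcal/mol to +15.1 kcal/mol, median +13.9 kcal/mol; here it lies over that range. What to try on a further reaction of the class: add 13.9 kcal/mol, allow a margin of 1.2 kcal/mol; at least four cases in five stayed inside that. 17.3 kcal/mol plus 13.9 kcal/mol makes 31.2 kcal/mol; computed: 33.3 kcal/mol; the gap, 2.1 kcal/mol, lies outside the margin.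

How often such an estimate holds was counted on some computed cases of the class; for further cases it may hold less often.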